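`C=C[C:2]#[N+:4][O-:8].C[CH:6]=[S:1]>>C=C[C:2]1=[N:4][O:8][C@@H:6](C)[S:1]1`

`C=C[C:2]#[N+:4][O-:8].[CH2:6]=[S:1]>>C=C[C:2]1=[N:4][O:8][CH2:6][S:1]1`

The pair shown is made of two reactions of a single class: each time, from left to right as drawn, a 1,3-dipolar cycloaddition of a nitrile oxide to a thiocarbonyl group.

The one change between the two reactions is at C6: the methyl member has a methyl group there where the hydrogen member has a hydrogen atom. The left-hand side of each reaction holds two molecules. One is the nitrile oxide, with a vinyl group on C2, a triple bond from C2 to N4, and O8 on N4; N4 carries a positive formal charge and O8 a negative one. The other is the thiocarbonyl compound, with C6 doubly bonded to S1. The right-hand side holds one uncharged molecule, a five-membered ring of C2, N4, O8, C6 and S1. Its new bonds are C2-S1 and O8-C6. C2-N4 is a double bond on the right-hand side, and S1-C6 drops to a single bond. The changed group stands directly on C6, an atom whose bonds change: on the left-hand side on the thiocarbonyl carbon, on the right-hand side on the ring carbon between O8 and S1.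

Lower means further towards the negative; at 1.0 kcal/mol or less apart, two reaction energies are too close to call; either member's reaction energy is a difference between the separate, relaxed molecules of the two sides: right-hand side less left-hand side; the same structures, optimised at B3LYP-D3(BJ)/def2-SVP, are used for both kinds of energy, and the harmonic frequencies come from that level; only the kind of energy changes; level and medium stay B3LYP-D3(BJ)/def2-SVP and the gas phase; each free energy is that of ideal gases at 1 atm and 298.15 K; a product that is one molecule has less free motion than the two reactants had, and only the free energy counts that loss of entropy. For the reaction energy in electronic energy the calculation returns -42.4 kcal/mol for the methyl member and -43.7 kcal/mol for the hydrogen member: the hydrogen member is lower in reaction energy by 1.3 kcal/mol. In free energy, -25.2 kcal/mol is computed as the reaction energy of the methyl member, -27.1 kcal/mol as that of the hydrogen member; the two differ by 1.9 kcal/mol, with the hydrogen member the lower. The hydrogen member's reaction energy less the methyl member's equals the energy of an exchange on paper, in which the hydrogen member's reaction runs forwards and the methyl member's backwards. The shifts from electronic energy to free energy are +17.2 kcal/mol (the methyl member) and +16.6 kcal/mol (the hydrogen member); the difference was -1.3 kcal/mol and becomes -1.9 kcal/mol: a change of 0.6 kcal/mol. The count for this class covers 83 pairs built from 59 reactions: one reaction energy shifts by 16.4 kcal/mol and a pair's difference by 0.8 kcal/mol (median sizes); in eight pairs out of ten the difference changes by 1.0 kcal/mol at most; a lower member is named in electronic energy in 55 pairs; in free energy that member stays lower in 53, gives way in none, and the call is too close in 2; this pair was itself counted for the class. For one more pair from the class, the difference in electronic energy is kept as the estimate in free energy, with 1.0 kcal/mol either way covering eight cases out of ten; in 53 of the 55 ranked pairs the lower member stays the same; single reaction energies are shifted at least twice as much, 16.4 kcal/mol against 0.8 kcal/mol in the median; agreement between the two settings is counted; the accuracy of the harmonic treatment is a separate matter. In this pair the difference changes by 0.6 kcal/mol, within the rule's 1.0 kcal/mol; the ranking is the same both times: the hydrogen member lies lower in electronic energy and in free energy.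

How often such an estimate holds was counted on some computed cases of the class; for further cases it may hold less often.

With the geometries unchanged, a better level, ωB97M-V/def2-TZVP, gives electronic reaction energies of -49.8 kcal/mol for the methyl member and -51.1 kcal/mol for the hydrogen member.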